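`[CH3:1][N:6](C)[C:7](=[O:5])[N:3]1[CH2:2][C@H](C[CH2:4]1)c1ccc(OC)c(OC2CCCC2)c1`

The moving part is the bond C7-N3 of `[CH3:1][N:6](C)[C:7](=[O:5])[N:3]1[CH2:2][C@H](C[CH2:4]1)c1ccc(OC)c(OC2CCCC2)c1`. What happens here is a turn about the carbon-nitrogen bond of a urea. On one side of this bond stands the carbonyl carbon C7, which carries O5 and the nitrogen N6, and N6 in turn bears two methyl groups, one of them C1. On the other side stands N3, a member of a pyrrolidine ring, with the ring carbons C4 and C2 bonded to it. The ring carbon next to C2 holds a benzene ring bearing a methoxy group and a cyclopentyloxy group, and this part of the molecule simply rides along.

The origin of both geometries and energies is a neural network potential named OrbMol v2. The drawing leaves several questions open. Which ring carbon faces O5 at each end of the motion? What becomes of the bonds at C7 and the geometry at N3 on the way over the top? Does the second nitrogen stay still? How much energy does the turn cost, and which end lies lower?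

Take the ring carbons first. C4 and C2 trade places: C4 is on the side of O5 in the form it leaves, C2 in the form it reaches. At the saddle point the dihedral angle O5-C7-N3-C4 comes to 62°; it is about 0° in the form it leaves and about 135° in the form it reaches. The torsion angle O5-C7-N3-C2 is about -145° in the form it leaves, -63° at the saddle and about -5° in the form it reaches. At the saddle point C4 and C2 straddle the carbonyl plane and lean toward O5.

Now turn to the bonds at the centre of the motion. C7-N3 is 1.38 Å in the form it leaves, 1.43 Å in the transition structure and 1.38 Å in the form it reaches. C7-O5 is 1.23 Å in the form it leaves, 1.22 Å at the saddle and 1.23 Å in the form it reaches. The angle sum at N3 goes from 351° in the form it leaves to about 335° at the saddle point and to 350° in the form it reaches.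

The dimethylamino end comes next. C7-N6 turns as well on the way: the twist about C7-N6 (zero when flat) moves from about 40° through about 0° in the transition structure to about 35°. C7-N6 is 1.38 Å in the form it leaves, 1.35 Å in the transition structure and 1.38 Å in the form it reaches. OrbMol v2 was built to copy ωB97M-V with def2-TZVPD.

The energies complete the answer. Gas-phase electronic energy is meant, measured from the starting minimum. The turn requires a 7.6 kcal/mol barrier. One initial conformer underlies the barrier. The end minus the start is 0.6 kcal/mol, too little to call one the lower. Only one of the two ways over the top was computed.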